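`COc1ccc([C:6]2=[CH:7][C@H:1](C)[C:2](=[O:9])[CH2:3]2)cc1>>COc1ccc([C:6](/[CH:7]=[CH:1]/C)=[CH2:3])cc1.[C-:2]#[O+:9]`

`C[C@H:1]1[CH:7]=[C:6](C=O)[CH2:3][C:2]1=[O:9]>>C/[CH:1]=[CH:7]/[C:6](C=O)=[CH2:3].[C-:2]#[O+:9]`

As drawn, from left to right, either reaction is a cheletropic loss of carbon monoxide from a cyclic ketone to a diene.

The single change between the two structures is the group on C6: a 4-methoxyphenyl group in the 4-methoxyphenyl member, a formyl group in the formyl member. Each reactant is a five-membered cyclic ketone with one carbon-carbon double bond in the ring. C2 is the carbonyl carbon, O9 is its oxygen, and its ring neighbours are C1 and C3. C1 carries a methyl group and one hydrogen, C3 is a methylene, and the ring double bond joins C6 and C7. In both members the same two bonds break, C1-C2 and C3-C2, and no bond forms between atoms that were apart. C1-C7 rises to a double bond, C6-C3 rises to a double bond, C2-O9 rises to a triple bond, and C7-C6 drops to a single bond. The changed group stands on C6, an atom with no bond to C2 and none that breaks; C6 is bonded to C3, one of the two atoms joined to C2, and it carries both of the ring bonds that change order at that end of the ring. The 4-methoxyphenyl group is attached through a benzene ring carbon, with the methoxy group at the opposite ring position; the formyl group is attached through its own carbonyl carbon. Each member gives an open-chain diene, with C3 as a terminal methylene, the group still on C6, and a trans double bond between C7 and C1, whose methyl group stays in place. The other product is carbon monoxide, made up of C2 and O9.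

Two barriers that lie 1.0 kcal/mol or less apart count as too close to call; the energies in both media rest on the geometries optimised in the gas phase; the zero of both barriers is the reactant at its lowest located minimum; the barriers are given in electronic energy, all of them at B3LYP-D3(BJ)/def2-SVP.

In the gas phase the barrier is 53.0 kcal/mol for the 4-methoxyphenyl member and 49.6 kcal/mol for the formyl member: the two lie 3.4 kcal/mol apart, and the formyl member has the lower barrier.

In a conductor-like polarizable continuum model of acetonitrile, the 4-methoxyphenyl member has a barrier of 55.0 kcal/mol and the formyl member one of 51.4 kcal/mol; the formyl member's is the lower by 3.6 kcal/mol.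

Set against the gas phase, the conductor-like model of acetonitrile moves the 4-methoxyphenyl member's barrier by +2.0 kcal/mol and the formyl member's by +1.8 kcal/mol; the gap between the two, counted as the formyl member's barrier less the 4-methoxyphenyl member's, changes from -3.4 kcal/mol to -3.6 kcal/mol, by 0.2 kcal/mol.

Over 320 counted pairs, made of 264 reactions of this class, the same change of medium moves a barrier by 2.0 kcal/mol in the median and a pair's gap by 0.3 kcal/mol, sizes without sign; eight of ten gaps move by 0.6 kcal/mol or less; the order that is called in the gas phase, in 131 pairs, stands in the conductor-like model of acetonitrile in 116, is turned round in none and is too close to call in 15; the count takes in this pair too.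

As for a further pair of this class, the gap in the conductor-like model of acetonitrile is estimated as the gap in the gas phase, plus or minus 0.6 kcal/mol in eight cases of ten; a single barrier is another matter: its median move, 2.0 kcal/mol, is at least twice the gap's, 0.3 kcal/mol; how true the continuum model is lies outside these numbers.

Worked on this pair: a move of 0.2 kcal/mol, within the allowance of 0.6 kcal/mol; the pair's order holds: the formyl member has the lower barrier in the gas phase and in the conductor-like model of acetonitrile.

How often such an estimate holds was counted on some computed cases of the class; for further cases it may hold less often.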